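Let us put the step on the board and begin with the groups that sit on the reacting atoms: `O=C(C(F)(F)F)[C:5]#[N+:3][S-:7].COC[C:6]#[N:2]>>COC[c:6]1[s:7][n:3][c:5](C(=O)C(F)(F)F)[n:2]1`.

C5 has two neighbours. It carries a carbonyl group, whose carbon bears a trifluoromethyl group, and it is triply bonded to N3. N3 is joined in turn to S7, and the drawing puts a formal positive charge on N3 and a formal negative charge on S7. In the other molecule, C6 carries a methylene group with a methoxy group on it, and it is triply bonded to N2. N2 is a terminal atom with nothing else attached.

As drawn, from left to right, this step is a 1,3-dipolar cycloaddition of a nitrile sulfide to a nitrile.

Now we compare the two sides of the drawing. C5 must end up joined to N2, and S7 must end up joined to C6. C5-N2 is a new bond, S7-C6 is a new bond, and so two bonds form. On the right-hand side, the carbonyl group with its trifluoromethyl group stays on C5, the methoxymethyl group stays on C6, and N3 stands between C5 and S7. The drawn product holds a five-membered ring. C5-N3 and N2-C6, each triple on the left-hand side, both stand in that ring on the right-hand side.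

With the atoms placed, we can walk along the path. Unless something else is named, an energy here is an electronic energy at B3LYP-D3(BJ)/def2-SVP in the gas phase, and a barrier is counted from the complex of the two partners. By bond order is meant the Wiberg bond order in the IAO basis, by charge the IAO charge.

We keep our eyes on the pair C5 and N2 and on the pair S7 and C6. 1% into the stretch of the path in which the bonds change, the electronic energy at B3LYP-D3(BJ)/def2-SVP in the gas phase stands at 6.7 kcal/mol above the complex of the two partners; C5-N2 is 2.45 Å long (bond order 0.07), S7-C6 is 2.98 Å long (0.06).

Where does the transition state lie? The transition state lies at 30% of the stretch of the path in which the bonds change.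

How high does it stand? For the climb the calculation has a barrier in electronic energy above the complex of the two partners at B3LYP-D3(BJ)/def2-SVP in the gas phase that comes to 10.5 kcal/mol, and next to it stands a barrier in electronic energy above the complex of the two partners at ωB97M-V/def2-TZVP//B3LYP-D3(BJ)/def2-SVP in the gas phase that comes to 11.9 kcal/mol.

And how far have the two forming bonds come at that saddle point? The two forming bonds have made 20% of their change in bond order at the transition state, on average: by that measure (under 40% early, over 60% late) it is early; where it lies on the way, in per cent of the stretch, is another measure.

The path runs in one stage.

Now we return to C5-N2 and S7-C6 on the far side of the saddle point. 74% into the stretch of the path in which the bonds change, the electronic energy at B3LYP-D3(BJ)/def2-SVP in the gas phase stands at 19.7 kcal/mol below the complex of the two partners; C5-N2 is 1.50 Å long (bond order 1.01), S7-C6 is 2.21 Å long (0.76). At 74% of that stretch the path is not yet at its end: the energy there lies 26.6 kcal/mol above the minimum at the product end of the path. The calculation finds a reaction energy of -46.3 kcal/mol in electronic energy between the minima at the two ends of the path at B3LYP-D3(BJ)/def2-SVP in the gas phase. B3LYP-D3(BJ)/def2-SVP puts this step's reaction energy too high: on the same geometries ωB97M-V/def2-TZVP gives -56.8 kcal/mol.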